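Notes to self on this step: `[N-:7]=[N+:4]=[O:9].C/[CH:6]=[CH:8]\[N+](=O)[O-]>>C[C@H:6]1[O:9][N:4]=[N:7][C@H:8]1[N+](=O)[O-]`.

The forecaster thought the three-atom unit of N7, N4 and O9 would be a reluctant reactant. The forecaster reasoned that this unit would have a low-lying pi system and would give up a lot of stabilisation on bending.

The step drawn here, read from left to right, is a 1,3-dipolar cycloaddition of nitrous oxide to an alkene. Partner A is `[N-:7]=[N+:4]=[O:9]`, which bears N4, N7 and O9, and partner B is `C/[CH:6]=[CH:8]\[N+](=O)[O-]`, which bears C6 and C8.

Reading the drawing before going on: N4 stands in the middle of the three-atom unit, bonded to N7 and O9. The unit is drawn with a negative formal charge on N7 and a positive one on N4. C6 carries the methyl group and C8 carries the nitro group, and each of the two carbons has one hydrogen. O9-C6 and N7-C8 are the two new bonds. C6-C8 drops to a single bond, and O9-N4 drops to a single bond as well. The product has a ring of five atoms, running C6, O9, N4, N7, C8, with the methyl and nitro groups outside the ring. The ring carries no formal charges in the drawing, and the nitro group keeps its own.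

Back to the forecaster's line of thought. The forecaster reasoned that the nitro group on C8 would polarise the double bond and make C6 the electrophilic end. The forecaster judged the pairing of N7 with C8 and O9 with C6 to be somewhat mismatched, probably wrongly, since the oxygen is usually taken as the nucleophilic end of nitrous oxide, and it reasoned that this pairing would push the barrier up. For the lengths, the forecaster argued that bonding at C6 would build charge at C8 for the nitro group to spread, and that this would favour O9-C6. The forecaster thought, again probably wrongly, that N7 rather than the oxygen would be the better nucleophile, and on that premise it reasoned that bonds from this nitrogen should lead. The forecaster concluded that these effects would roughly cancel and leave N7-C8 slightly shorter than O9-C6. For the overall look, the forecaster judged that an exothermic step with appreciable distortion of the three-atom unit should have a central transition state.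

Now the calculation, one question at a time. What does the saddle point look like? The reacting atoms form a ring of five atoms there, and the optimised structure has a single imaginary frequency of 477i cm-1. Along the path the bonds change in one stage.

Start with the oxygen end of the ring closure. The path ends with O9-C6 measuring 1.45 Å at the product end of the path, and the saddle point has O9-C6 measuring 2.01 Å at the transition state. The forecast of 2.22 Å for O9-C6 was 0.21 Å too long.

The nitrogen end comes next. The product carries N7-C8 measuring 1.46 Å at the product end of the path, and the saddle point carries N7-C8 measuring 2.02 Å at the transition state. The forecast of 2.12 Å for N7-C8 was 0.10 Å too long, which counts as a hit.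

How does the motion through the saddle point divide between the two ends? Of the stretching of the two forming bonds in the imaginary mode, O9-C6 makes up 45%, and of the stretching of the two forming bonds in the imaginary mode, N7-C8 makes up 55%.

How far have the bonds come? By bond order is meant the Wiberg bond order in the IAO basis, by charge the IAO charge, at B3LYP-D3(BJ)/def2-SVP. The new bonds appear as O9-C6 with a bond order of 0.37 at the transition state and N7-C8 with a bond order of 0.43. Among the bonds already present in the reactants, the saddle point has O9-N4 with a bond order of 1.38, C6-C8 with a bond order of 1.40 and N7-N4 with a bond order of 2.11. O9-C6 stands at 41% of its change in bond order, and N7-C8 stands at 43% of its change in bond order. On average the two forming bonds stand at 42% of their change in bond order. The blind forecast that the transition state would be central holds: the transition state is central.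

Energies from here on, and the convention goes down once: unless something else is named, an energy here is an electronic energy with zero-point energy at ωB97M-V/def2-TZVP on geometries from B3LYP-D3(BJ)/def2-SVP in the gas phase and a barrier is counted from the separated molecules.

Orbitals of the separate molecules come to mind as the place to begin. The gap from the HOMO of partner B to the LUMO of partner A at B3LYP-D3(BJ)/def2-SVP, 7.4 eV, is larger than the gap from the HOMO of partner A to the LUMO of partner B at B3LYP-D3(BJ)/def2-SVP, 6.9 eV. For the charge that moves between the two molecules, partner A has taken up 0.10 e of charge at the transition state, and partner B has given up 0.10 e of charge at the transition state.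

Next, what each molecule pays to reach its shape at the saddle point. The electronic distortion energy of partner A at B3LYP-D3(BJ)/def2-SVP in the gas phase, 34.5 kcal/mol, is larger than that of partner B, 10.4 kcal/mol. Against this cost stands an electronic interaction energy of -19.5 kcal/mol between the two distorted partners at the transition state at B3LYP-D3(BJ)/def2-SVP in the gas phase. The 34.5 kcal/mol of electronic energy to distort partner A, the 10.4 kcal/mol of electronic energy to distort partner B and the electronic interaction energy of -19.5 kcal/mol between them add up to the barrier of 25.4 kcal/mol in electronic energy above the separated molecules at B3LYP-D3(BJ)/def2-SVP in the gas phase.

Does a continuum medium change the picture? At B3LYP-D3(BJ)/def2-SVP, in electronic energy, the SMD (solvation model based on density) continuum model of acetonitrile in place of the gas phase moves the barrier, counted from the separated molecules, by 0.7 kcal/mol: the two values count as about the same. For the other medium, at B3LYP-D3(BJ)/def2-SVP, in electronic energy, the SMD (solvation model based on density) continuum model of toluene in place of the gas phase moves the barrier, counted from the separated molecules, by 0.1 kcal/mol: the two values count as about the same.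

Across the whole step, from one side of the arrow to the other, the calculation has a reaction energy of -5.9 kcal/mol at ωB97M-V/def2-TZVP//B3LYP-D3(BJ)/def2-SVP in the gas phase, in electronic energy with zero-point energy, between the separate, relaxed molecules of the two sides.

Last comes the climb itself. With the saddle point and the minima on both sides kept as optimised at B3LYP-D3(BJ)/def2-SVP, the barrier in electronic energy with zero-point energy above the separated molecules in the gas phase comes to 26.4 kcal/mol at B3LYP-D3(BJ)/def2-SVP, 24.3 kcal/mol at B3LYP-D3(BJ)/6-31G(d), 33.5 kcal/mol at M06-2X/def2-TZVP, 30.8 kcal/mol at ωB97X-D/6-311+G(d,p) and 30.5 kcal/mol at ωB97M-V/def2-TZVP. The blind forecast of 28.0 kcal/mol for the barrier in electronic energy with zero-point energy above the separated molecules at ωB97M-V/def2-TZVP//B3LYP-D3(BJ)/def2-SVP in the gas phase was 2.5 kcal/mol too low.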